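`CCO[C:6](OCC)=[C:2]=O.C[C:3]#[CH:7]`

Two ethoxy groups sit on C6, which is doubly bonded to C2, the carbon that also carries the doubly bonded oxygen, while a methyl group sits on C3 and a hydrogen on C7 of the alkyne: `CCO[C:6](OCC)=[C:2]=O.C[C:3]#[CH:7]>>CCO[C:6]1(OCC)[C:2](=O)[C:3](C)=[CH:7]1`. As drawn, from left to right, this step is a [2+2] cycloaddition of a ketene with an alkyne to a cyclobutenone. Two bonds form, C6-C7 and C2-C3, and C6-C2 drops to a single bond while C3-C7 drops to a double bond.

The forecaster reasoned, probably mistakenly, that the two ethoxy groups on C6 would damp the electrophilicity of C2 and leave a sluggish partner for a neutral alkyne; alkoxy groups tend to make a ketene more reactive. It reasoned that forming C2-C3 would place developing positive character on the less substituted carbon C7, and that this regiochemistry would push the barrier up further. An alkyne should also react more slowly than an alkene toward a ketene because its triple bond should be harder to distort. For the overall energy, the forecaster argued that two new single bonds would replace a carbon-carbon pi bond of the ketene and one pi bond of the alkyne. It argued that closing the four-membered ring and losing the stabilisation that it mistakenly thought the ethoxy groups gave the ketene would offset part of this gain; alkoxy groups in fact destabilise a ketene. The release of energy should be clear, yet the forecaster mistakenly held that it would be smaller than for a simple alkene; addition to an alkyne normally releases more.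

What follows is electronic energy at ωB97M-V/def2-TZVP on geometries from B3LYP-D3(BJ)/def2-SVP in the gas phase wherever nothing else is named, with each barrier counted from the separated molecules. For the saddle point the calculation gives a barrier in electronic energy above the separated molecules at ωB97M-V/def2-TZVP//B3LYP-D3(BJ)/def2-SVP in the gas phase that comes to 13.6 kcal/mol. The blind forecast of 32.0 kcal/mol for the barrier in electronic energy above the separated molecules at ωB97M-V/def2-TZVP//B3LYP-D3(BJ)/def2-SVP in the gas phase came out 18.4 kcal/mol too high.

Zero-point energy is the vibrational energy that a molecule retains even in its lowest state. With that term included, the calculation arrives at a barrier in electronic energy with zero-point energy above the separated molecules at ωB97M-V/def2-TZVP//B3LYP-D3(BJ)/def2-SVP in the gas phase that comes to 14.2 kcal/mol. Going from electronic energy to electronic energy with zero-point energy at B3LYP-D3(BJ)/def2-SVP in the gas phase moves the barrier, counted from the separated molecules, by 0.6 kcal/mol, which counts as about the same. Enthalpy brings a barrier in enthalpy above the separated molecules at ωB97M-V/def2-TZVP//B3LYP-D3(BJ)/def2-SVP in the gas phase that comes to 13.8 kcal/mol. Free energy yields a barrier in free energy (harmonic, 1 atm) above the separated molecules at ωB97M-V/def2-TZVP//B3LYP-D3(BJ)/def2-SVP in the gas phase that comes to 25.7 kcal/mol. Going from electronic energy to free energy (harmonic, 1 atm) at B3LYP-D3(BJ)/def2-SVP in the gas phase raises the barrier, counted from the separated molecules, by 12.1 kcal/mol. The treatment of low modes comes next, with a barrier in free energy (low modes after Grimme, 1 atm) above the separated molecules at ωB97M-V/def2-TZVP//B3LYP-D3(BJ)/def2-SVP in the gas phase that comes to 26.1 kcal/mol. A change of standard state leaves two further values, a barrier in free energy (harmonic, 1 M) above the separated molecules at ωB97M-V/def2-TZVP//B3LYP-D3(BJ)/def2-SVP in the gas phase that comes to 23.8 kcal/mol and a barrier in free energy (low modes after Grimme, 1 M) above the separated molecules at ωB97M-V/def2-TZVP//B3LYP-D3(BJ)/def2-SVP in the gas phase that comes to 24.2 kcal/mol.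

The same geometries also serve for other levels. Keeping the structures of the saddle point and of the minima on both sides as B3LYP-D3(BJ)/def2-SVP gave them, the barrier in electronic energy above the separated molecules in the gas phase is 8.9 kcal/mol at B3LYP-D3(BJ)/def2-SVP, 7.2 kcal/mol at PBE0-D3(BJ)/def2-SVP, 15.1 kcal/mol at ωB97X-D/def2-TZVP and 13.6 kcal/mol at ωB97M-V/def2-TZVP. The reference for the shifts is the geometry's own level. In electronic energy in the gas phase, the change from B3LYP-D3(BJ)/def2-SVP to PBE0-D3(BJ)/def2-SVP//B3LYP-D3(BJ)/def2-SVP lowers the barrier, counted from the separated molecules, by 1.7 kcal/mol. In electronic energy in the gas phase, the change from B3LYP-D3(BJ)/def2-SVP to ωB97X-D/def2-TZVP//B3LYP-D3(BJ)/def2-SVP raises the barrier, counted from the separated molecules, by 6.2 kcal/mol.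

Continuum solvents come last. Going from the gas phase to a conductor-like polarizable continuum model of acetonitrile at B3LYP-D3(BJ)/def2-SVP, in electronic energy, moves the barrier, counted from the separated molecules, by 0.2 kcal/mol, which counts as about the same; going from the gas phase to the SMD (solvation model based on density) continuum model of acetonitrile at B3LYP-D3(BJ)/def2-SVP, in electronic energy, moves the barrier, counted from the separated molecules, by 0.1 kcal/mol, which counts as about the same. For the other solvent, going from the gas phase to a conductor-like polarizable continuum model of toluene at B3LYP-D3(BJ)/def2-SVP, in electronic energy, moves the barrier, counted from the separated molecules, by 0.1 kcal/mol, which counts as about the same; going from the gas phase to the SMD (solvation model based on density) continuum model of toluene at B3LYP-D3(BJ)/def2-SVP, in electronic energy, moves the barrier, counted from the separated molecules, by 0.5 kcal/mol, which counts as about the same.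

The path ends in `CCOC1(OCC)C=C(C)C1=O`. The step shows a -53.7 kcal/mol reaction energy in electronic energy between the minima at the two ends of the path at ωB97M-V/def2-TZVP//B3LYP-D3(BJ)/def2-SVP in the gas phase. The same minima show a -52.7 kcal/mol reaction energy in electronic energy between the minima at the two ends of the path at B3LYP-D3(BJ)/def2-SVP in the gas phase. The separate molecules show a -59.9 kcal/mol reaction energy in electronic energy between the separate, relaxed molecules of the two sides at ωB97M-V/def2-TZVP//B3LYP-D3(BJ)/def2-SVP in the gas phase. The blind forecast of -39.0 kcal/mol for the reaction energy in electronic energy between the separate, relaxed molecules of the two sides at ωB97M-V/def2-TZVP//B3LYP-D3(BJ)/def2-SVP in the gas phase came out 20.9 kcal/mol too high.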